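Let us put the step on the board and read it slowly: `Cc1ccc[n:6]c1.C[CH:8](C)[Br:1]>>Cc1ccc[n+:6]([CH:8](C)C)c1.[Br-:1]`.

The forecaster thought of a bimolecular substitution on seeing these structures. It reasoned that the ring nitrogen N6 would attack C8 from the back and that bromide would leave in the same step.

As drawn, from left to right, this step is a Menshutkin-type alkylation of an azine at nitrogen by an alkyl halide. Partner A is `Cc1ccc[n:6]c1`, which bears N6, and partner B is `C[CH:8](C)[Br:1]`, which bears Br1 and C8.

Reading the drawing, we see C8 carrying two methyl groups and a bromine. We also see one further methyl group on the ring, with one ring carbon between its point of attachment and N6. Both molecules on the left are neutral, while the right side has a positive charge on N6 and a free bromide. N6-C8 forms and C8-Br1 breaks, and those are the two bonds we have to follow.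

The forecaster argued that attack at such a carbon would be slow. It reasoned that the two methyl groups on C8 would get in the way of the incoming ring and push the barrier up from that of a methyl or primary halide. It judged that the ring methyl group would help N6 only slightly. It expected the polar medium to ease the separation of charge, but it reasoned that the step would stay slow all the same. The forecaster concluded with a single figure for the barrier.

At the transition state the forecaster expected C8-Br1 to be stretched clearly past its normal length. It reasoned that N6-C8 would still be long, with the nitrogen only partly bonded. It argued that the separation of charge would pull the structure toward the product. It concluded that the transition state would be central, with substantial breaking of the old bond and an appreciable part of the new bond formed.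

Now we turn to the calculation and take the geometry one bond at a time, starting with the bond to bromine. This bond starts from a C8-Br1 distance of 2.03 Å at the reactant end of the path. The optimised saddle point has a C8-Br1 distance of 2.62 Å at the transition state. The forecast of 2.50 Å for C8-Br1 came out 0.12 Å too short, which counts as a hit.

Next comes the bond between nitrogen and carbon. This bond ends with an N6-C8 distance of 1.50 Å at the product end of the path. Back at the saddle point we read an N6-C8 distance of 2.39 Å at the transition state. The forecast of 2.15 Å for N6-C8 came out 0.24 Å too short.

What does the motion across the saddle look like? The structure has a single imaginary frequency of 306i cm-1. Of the stretching of the two forming and breaking bonds in the imaginary mode, N6-C8 makes up 52%. The path has a single stage.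

How high does all this lie? Energies are given in electronic energy at M06-2X/def2-TZVP//B3LYP-D3(BJ)/ma-def2-SVP (with p functions on hydrogen) in a conductor-like polarizable continuum model of acetonitrile, unless something else is named, and a barrier is counted from the separated molecules; the geometries were optimised in that medium too. The climb comes out as a barrier of 17.8 kcal/mol in electronic energy above the separated molecules at M06-2X/def2-TZVP//B3LYP-D3(BJ)/ma-def2-SVP (with p functions on hydrogen) in a conductor-like polarizable continuum model of acetonitrile. The blind forecast of 24.0 kcal/mol for the barrier in electronic energy above the separated molecules at M06-2X/def2-TZVP//B3LYP-D3(BJ)/ma-def2-SVP (with p functions on hydrogen) in a conductor-like polarizable continuum model of acetonitrile came out 6.2 kcal/mol too high. For the step as a whole we then write down a reaction energy of -20.0 kcal/mol in electronic energy between the separate, relaxed molecules of the two sides at M06-2X/def2-TZVP//B3LYP-D3(BJ)/ma-def2-SVP (with p functions on hydrogen) in a conductor-like polarizable continuum model of acetonitrile.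

Which pair of frontier orbitals lies closer? The gap from the HOMO of partner A to the LUMO of partner B at B3LYP-D3(BJ)/ma-def2-SVP (with p functions on hydrogen), 6.5 eV, and the gap from the HOMO of partner B to the LUMO of partner A at B3LYP-D3(BJ)/ma-def2-SVP (with p functions on hydrogen), 6.6 eV, are about the same.

That leaves us the charges and the bonds themselves. The bond orders are of Wiberg's kind, in the IAO basis and the charges are IAO charges, at B3LYP-D3(BJ)/ma-def2-SVP (with p functions on hydrogen). At the nitrogen we read N6 with a charge of -0.33 e at the reactant end of the path, and then N6 with a charge of -0.23 e at the transition state. The carbon under attack shows C8 with a charge of -0.06 e at the reactant end of the path, and then C8 with a charge of 0.13 e at the transition state. At the bromine we find Br1 with a charge of -0.19 e at the reactant end of the path, and then Br1 with a charge of -0.69 e at the transition state. Molecule by molecule, partner A has given up 0.17 e of charge at the transition state, and partner B has taken up 0.17 e of charge at the transition state.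

Last, we write the bond orders on the board. The saddle point has an N6-C8 bond order of 0.21 at the transition state and a C8-Br1 bond order of 0.40. N6-C8 stands at 23% of its change in bond order, and C8-Br1 stands at 57% of its change in bond order. On average the two forming and breaking bonds stand at 40% of their change in bond order. The blind forecast that the transition state would be central does not hold: the transition state is early.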